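The reactant is a dithiocarbonate ester: a central carbon carries a methylthio group, a double-bonded sulfur and the oxygen of a propoxy chain.

`CS[C:5]([O:3][CH2:9][CH2:7]C)=[S:6]>>C[CH:7]=[CH2:9].CS[C:5](=[O:3])[SH:6]`

The products as drawn are propene and a thiol-bearing carbonyl compound. H7-S6 forms, while H7-C7 and C9-O3 break, and the reacting atoms close a ring of six at the transition state.

In the calculation, at the product end of the path the product molecules lie side by side in one complex.

Bond by bond, the Wiberg order (IAO basis, at B3LYP-D3(BJ)/def2-SVP) at the reactant end of the path, then at the transition state, then at the product end: H7-S6 0.00, 0.31, 0.94; H7-C7 0.94, 0.58, 0.01; C9-O3 0.89, 0.33, 0.00; C7-C9 1.01, 1.34, 1.94; O3-C5 1.14, 1.51, 1.77; C5-S6 1.62, 1.30, 1.07.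

C9 is the methylene carbon of the propoxy chain and O3 the ester oxygen bound to it; S6 is the thiocarbonyl sulfur, and H7 sits on the middle carbon of the chain. By the computed orders, of the bonds that form or break, C9-O3, which breaks, has come furthest at the transition state, 64% of its change in bond order, and H7-S6, which forms, least, 33%.

H7-S6 makes up 47% of the stretching of the three forming and breaking bonds in the transition state's imaginary mode (523i cm-1): the largest share.

Atom by atom, the IAO charge, at B3LYP-D3(BJ)/def2-SVP, in e at the reactant end of the path, the transition state, the product end: H7 0.14, 0.17, 0.12; C7 -0.24, -0.25, -0.11; C9 -0.04, -0.06, -0.31; O3 -0.30, -0.41, -0.41; C5 0.00, 0.08, 0.13; S6 -0.19, -0.18, 0.00.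

O3 stands between the propyl chain and the central carbon C5, and the largest shift toward negative charge among the named atoms on the way to the transition state is O3's: 0.11 e.

Of the whole shift in charge on the named atoms the larger part lies after the transition state.

The Wiberg orders of an atom's own changing bonds, summed at the reactant end of the path, then at the transition state, then at the product end: O3 (C9-O3 and O3-C5): 2.03, 1.84, 1.77, with a value at the transition state that is neither its lowest nor its highest by as much as 0.10.

For the passage of H7 from carbon to sulfur with release of propene, the calculation gives a 45.2 kcal/mol barrier in electronic energy above the reactant at its lowest located minimum at ωB97M-V/def2-TZVP//B3LYP-D3(BJ)/def2-SVP in the gas phase.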